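The forecaster's first look fell on the ring in this drawing: `COC(=O)[c:6]1[n:8][n:7][n:2](C(C)(C)C)[n:9]1>>COC(=O)[C:6]#[N+:9][N-:2]C(C)(C)C.[N:8]#[N:7]`. As drawn, from left to right, this step is a loss of dinitrogen from a 2,5-disubstituted tetrazole to a nitrile imine.

The ring has five atoms. Going round it, C6 bears the ester group and is joined to N8, N8 to N7, and N7 to N2, which bears the tert-butyl group. N9 closes the ring between N2 and C6. Two bonds break, C6-N8 and N2-N7, and the pair N7 and N8 leaves as dinitrogen. The drawn product has C6 joined to N9 by a triple bond, a formal positive charge on N9 and a formal negative charge on N2.

The forecaster reasoned that the ring would lose a special stabilization on opening. It judged the nitrile imine to be a high-energy product, and it concluded that the step would be substantially uphill. The release of a small molecule should give only part of that cost back in free energy. The forecaster argued that an uphill step should have its transition state shifted toward the products, and it guessed a late transition state. Both breaking bonds should then be stretched well beyond their ring values. The ester group on C6 should stabilize the nitrile imine somewhat and should weaken C6-N8 slightly. The tert-butyl group on N2 was thought to be only a mild donor. The forecaster concluded that N2-N7 would be held more strongly and that C6-N8 would stretch a little further. The forecaster assumed that this step would need strong heating, and it expected a barrier to match.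

Now to the calculation, where what follows is free energy (harmonic, 1 atm) at ωB97M-V/def2-TZVP on geometries from B3LYP-D3(BJ)/def2-SVP in the gas phase wherever nothing else is named, with each barrier counted from the minimum at the reactant end of the path. The climb to the transition state comes out as a barrier of 43.4 kcal/mol in free energy (harmonic, 1 atm) above the minimum at the reactant end of the path at ωB97M-V/def2-TZVP//B3LYP-D3(BJ)/def2-SVP in the gas phase. The blind forecast of 40.0 kcal/mol for the barrier in free energy (harmonic, 1 atm) above the minimum at the reactant end of the path at ωB97M-V/def2-TZVP//B3LYP-D3(BJ)/def2-SVP in the gas phase lies 3.4 kcal/mol under the calculated value. For the step as a whole, the calculation has a 13.1 kcal/mol reaction energy in free energy (harmonic, 1 atm) between the minima at the two ends of the path at ωB97M-V/def2-TZVP//B3LYP-D3(BJ)/def2-SVP in the gas phase.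

Next come the two bonds that break. The optimised structures show C6-N8 measuring 1.36 Å at the reactant end of the path and C6-N8 measuring 1.81 Å at the transition state. The forecast of 2.10 Å for C6-N8 is 0.29 Å longer than the calculated value. On the side of the tert-butyl group, the structures show N2-N7 measuring 1.33 Å at the reactant end of the path and N2-N7 measuring 2.33 Å at the transition state. The forecast of 2.00 Å for N2-N7 is 0.33 Å shorter than the calculated value. The guess that C6-N8 would stretch further does not hold: N2-N7 is the more stretched of the two bonds.

On the electrons, charges are IAO charges and bond orders are Wiberg bond orders in the IAO basis, at B3LYP-D3(BJ)/def2-SVP. The nitrogen that bears the tert-butyl group carries a charge of 0.14 e on N2 at the reactant end of the path and a charge of -0.19 e on N2 at the transition state. The carbon that bears the ester group carries a charge of 0.11 e on C6 at the reactant end of the path and a charge of 0.01 e on C6 at the transition state. In the departing pair, one nitrogen carries a charge of -0.19 e on N8 at the reactant end of the path and a charge of 0.00 e on N8 at the transition state. Its partner carries a charge of -0.10 e on N7 at the reactant end of the path and a charge of -0.02 e on N7 at the transition state.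

The bonds between atoms that stay joined show a bond order of 1.76 for C6-N9, a bond order of 2.62 for N7-N8 and a bond order of 1.57 for N9-N2. The two breaking bonds show a bond order of 0.48 for C6-N8 and a bond order of 0.23 for N2-N7. How far along the path does that put them? C6-N8 has made 64% of its change in bond order, and N2-N7 has made 83% of its change in bond order. The two breaking bonds have made 73% of their change in bond order on average. The blind forecast that the transition state would be late holds: this is a late transition state.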